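What happens to this amine oxide when it rearranges, and how high is its barrier? Start from the drawing: `C[N@@+:4](c1ccccc1Cl)([CH2:6][C:1]#[CH:8])[O-:9]>>C[N:4](c1ccccc1Cl)[O:9][CH:8]=[C:1]=[CH2:6]`. The step drawn here, read from left to right, is a [2,3] shift of propargylamine N-oxides to O-allenyl hydroxylamines. In the reactant, the positively charged nitrogen N4 carries four groups: a methyl group, a phenyl ring with chlorine on the carbon next to the one bonded to N4, the negatively charged oxygen O9, and the methylene carbon C6. C6 is bonded to C1, and C1 is joined by a triple bond to the terminal carbon C8, which bears one hydrogen. Two drawn bonds change in this step: the C8-O9 bond forms and the C6-N4 bond breaks. In the product, O9 links N4 to C8, and neither N4 nor O9 holds a formal charge; N4 now bears three groups. C1-C6 rises to a double bond, and C8-C1, triple in the reactant, is drawn double. C1 now has two double bonds, C8 bears O9 and one hydrogen, and C6 is a methylene end. Counted from the reactant at its lowest located minimum: electronic energies, gas phase, geometries from B3LYP-D3(BJ)/def2-SVP throughout. This step's barrier is 11.8 kcal/mol at B3LYP/def2-SVP and 12.0 kcal/mol at B3LYP-D3(BJ)/def2-SVP: it moves by +0.2 kcal/mol. Over 36 steps of the class, computed alike, that change has a median of 0.0 kcal/mol; its middle eight tenths run from -1.3 kcal/mol to +0.3 kcal/mol: this step lies inside that span. A small median move, 0.0 kcal/mol: the allowance is what to mind; the barrier at B3LYP-D3(BJ)/def2-SVP of a next step computed alike is estimated by its barrier at B3LYP/def2-SVP with the class's median added, give or take 1.3 kcal/mol: among the steps counted the allowance covered eight of ten or more. If nothing is added, this step's barrier at B3LYP/def2-SVP is 0.2 kcal/mol off the one at B3LYP-D3(BJ)/def2-SVP; the sum with the median is 11.8 kcal/mol, 0.2 kcal/mol the distance left: within the allowance. This step is one of the 36 steps counted. This step's barrier is better taken from ωB97M-V/def2-TZVP, which on the same geometries gives 21.8 kcal/mol.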